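What does the drawing itself vouch for? It shows `Fc1cc(F)cc(/[CH:5]=[CH:2]\[CH2:7][O:1][C:3]#[N:8])c1>>Fc1cc(F)cc([C@@H:5]([N:8]=[C:3]=[O:1])[CH:2]=[CH2:7])c1`. On the left, C5 carries an aryl ring with two fluorine atoms and stands in a double bond to C2. Next to C2 sits the methylene carbon C7, and C7 carries O1 of the cyanate group, in which C3 is triple-bonded to N8. On the right, C5 carries N8 of an isocyanate group and a vinyl group made of C2 and C7.

As drawn, from left to right, this step is a [3,3]-sigmatropic rearrangement of an allylic cyanate or thiocyanate to an isocyanate or isothiocyanate. N8-C5 forms and O1-C7 breaks. C2-C5 drops to a single bond, C3-N8 drops to a double bond, and C7-C2 and O1-C3 each rise to a double bond. The six atoms C5, C2, C7, O1, C3 and N8 make up the ring of the transition state.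

The forecaster expected one transition state to link the two ends with no intermediate between them. The path should then run in one stage. The forecaster reasoned that the energy gained in forming the isocyanate should hold the barrier down. It reasoned that the aryl ring should push the other way by giving up part of its conjugation with the alkene. The forecaster pictured the linear cyanate swinging N8 in toward C5 over a long distance. It argued that O1-C7 should stretch easily. O1-C7 should therefore break ahead of the formation of N8-C5. The forecaster judged that a strong energy release and a large reorganization of the atoms would offset each other. The transition state should then be central, midway between the two ends.

Now to the calculation. Here the level is B3LYP-D3(BJ)/def2-SVP in the gas phase, energies are told in electronic energy and a barrier is measured from the minimum at the reactant end of the path, save where something else is named. By bond order is meant the Wiberg bond order in the IAO basis.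

Look at N8 and C5, then at O1 and C7: how far apart does each pair stand at the opening point? 2% of the way along the stretch of the path in which the bonds change, the electronic energy at B3LYP-D3(BJ)/def2-SVP in the gas phase lies 6.6 kcal/mol above the minimum at the reactant end of the path; N8-C5 measures 2.81 Å (bond order 0.02), O1-C7 measures 1.57 Å (0.76).

Where does the transition state lie? The transition state comes at 29% of the stretch of the path in which the bonds change. As to its position, the blind forecast that the transition state would be central does not hold: at the transition state the two forming and breaking bonds stand, on average, at 38% of their change in bond order; under 40% counts as early and over 60% as late, so it is early; the per cent of the stretch measures something else, the place on the way.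

Which moves sooner, O1-C7 or N8-C5? The blind forecast that O1-C7 would change before N8-C5 along the path holds: along the path O1-C7 changes before N8-C5. O1-C7 reaches half of its change at 23% of the stretch of the path in which the bonds change, and N8-C5 reaches half of its change at 64% of that stretch.

How many stages does the path have? The blind forecast that the path would run in one stage holds: the path has a single stage.

How high is the barrier? The calculation gives a barrier that comes to 19.2 kcal/mol in electronic energy above the minimum at the reactant end of the path at ωB97M-V/def2-TZVP//B3LYP-D3(BJ)/def2-SVP in the gas phase. Beside it stands a barrier that comes to 13.8 kcal/mol in electronic energy above the minimum at the reactant end of the path at B3LYP-D3(BJ)/def2-SVP in the gas phase. The blind forecast of 24.0 kcal/mol for the barrier in electronic energy above the minimum at the reactant end of the path at B3LYP-D3(BJ)/def2-SVP in the gas phase lies 10.2 kcal/mol over the calculated value.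

Does a bond still stand at O1-C7, and what length has N8-C5 reached? 98% of the way along the stretch of the path in which the bonds change, the electronic energy at B3LYP-D3(BJ)/def2-SVP in the gas phase lies 15.4 kcal/mol below the minimum at the reactant end of the path; N8-C5 measures 1.52 Å (bond order 0.88), O1-C7 measures 2.82 Å (0.01).

From the point at 98% of that stretch the energy has 13.8 kcal/mol yet to fall to the minimum at the product end of the path. The step has a reaction energy of -29.2 kcal/mol in electronic energy between the minima at the two ends of the path at B3LYP-D3(BJ)/def2-SVP in the gas phase.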